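Read the scheme from the left, at the reactant end, where two separate molecules stand: `c1ccc([CH:8]=[N+:5]=[N-:3])cc1.FC(F)[C:9]#[CH:4]>>FC(F)[C:9]1=[CH:4][N:3]=[N:5][C@H:8]1c1ccccc1`. One partner is a diazo compound, `[N-:3]=[N+:5]=[CH:8]c1ccccc1`. Its carbon C8 carries a phenyl ring and one hydrogen and is double-bonded to N5, which is drawn with a positive charge. N5 in turn is double-bonded to N3, the end nitrogen, drawn with a negative charge. The other partner, `[CH:4]#[C:9]C(F)F`, is an alkyne: C4 carries one hydrogen, C9 carries the difluoromethyl group, and a triple bond joins the two.

As drawn, from left to right, this step is a 1,3-dipolar cycloaddition of a diazo compound to an alkyne.

Lay the two sides of the scheme next to each other and the atoms to watch are plain. The right-hand side has a new bond between C8 and C9 and another between N3 and C4, so two bonds form, one at each end of the chain C8, N5, N3. The drawn product holds a five-membered ring made of C8, C9, C4, N3 and N5. C8-N5 drops to a single bond there, and C9-C4 is drawn double where the alkyne has it triple. The phenyl ring stays on C8 and the difluoromethyl group stays on C9.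

What follows is electronic energy at B3LYP-D3(BJ)/def2-SVP in the gas phase wherever nothing else is named, with each barrier counted from the complex of the two partners. The bond orders are of Wiberg's kind, in the IAO basis.

Put a ruler on two pairs of atoms, C8 with C9 and N3 with C4. 1% into the stretch of the path in which the bonds change, the electronic energy at B3LYP-D3(BJ)/def2-SVP in the gas phase stands at 8.1 kcal/mol above the complex of the two partners; C8-C9 is 2.63 Å long (bond order 0.06), N3-C4 is 2.61 Å long (0.06).

The top of the climb is what a chemist planning this step wants from the path, and several things about it are open. Where does the transition state lie? The transition state lies at 34% of the stretch of the path in which the bonds change. How high does it stand? The calculation finds a barrier in electronic energy above the complex of the two partners at B3LYP-D3(BJ)/def2-SVP in the gas phase that comes to 15.1 kcal/mol. Beside it stands a barrier in electronic energy above the complex of the two partners at ωB97M-V/def2-TZVP//B3LYP-D3(BJ)/def2-SVP in the gas phase that comes to 17.3 kcal/mol. How far have the bond changes come at the transition state? Judged by how far the bond changes have come at the transition state, 26% on average (under 40% early, over 60% late), the transition state is early; the per cent of the stretch says where it lies on the way, which is another measure. Along the path the bonds change in one stage.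

Over the top, the atoms to watch are again C8, C9, N3 and C4, the ends of the two new bonds. 50% into the stretch of the path in which the bonds change, the electronic energy at B3LYP-D3(BJ)/def2-SVP in the gas phase stands at 11.0 kcal/mol above the complex of the two partners; C8-C9 is 2.06 Å long (bond order 0.51), N3-C4 is 2.10 Å long (0.49).

The point at 50% of that stretch is not the path's end: its energy stands 57.0 kcal/mol above the minimum at the product end of the path. For the whole step there is a reaction energy in electronic energy between the minima at the two ends of the path at B3LYP-D3(BJ)/def2-SVP in the gas phase that comes to -46.0 kcal/mol.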